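At the reactant end nothing has changed yet, and two separate molecules lie side by side: the nitrile oxide `CC(C)[C:9]#[N+:3][O-:6]` and the alkene `C[C:5](C)=[CH2:7]`. In the nitrile oxide, C9 carries an isopropyl group and is drawn with a triple bond to N3, which bears the formal positive charge; O6 on the other side of N3 bears the negative one. In the alkene, C5 holds two methyl groups and C7 is the methylene end. The product is `CC(C)[C:9]1=[N:3][O:6][C:5](C)(C)[CH2:7]1`, a ring of five atoms in which C9, N3, O6, C5 and C7 are joined in that sequence.

Reading the two drawings against each other gives the list of what must happen. C9-C7 forms and O6-C5 forms. C9-N3 drops to a double bond, and C7-C5 drops to a single bond. The oxygen ends up on the carbon with the two methyl groups, and the methylene carbon ends up on C9. At the transition state the reacting atoms form a ring of five atoms.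

Three questions remain open for someone who wants to picture this ring closure. Where on the path does the top of the hill lie? How long are the two new bonds there? Do the bond changes come in one go, or does the path pause somewhere?

Two conventions are needed to follow the path: bond orders are Wiberg bond orders in the IAO basis, and energies are given in electronic energy at B3LYP-D3(BJ)/def2-SVP in the gas phase, unless something else is named, and a barrier is counted from the complex of the two partners.

The place to look is the top of the hill, and there the things to watch are the two gaps, from C9 to C7 and from O6 to C5. 29% into the stretch of the path in which the bonds change, the electronic energy at B3LYP-D3(BJ)/def2-SVP in the gas phase stands at 15.8 kcal/mol above the complex of the two partners; C9-C7 is 2.21 Å long (bond order 0.29), O6-C5 is 2.42 Å long (0.18). On the location of that summit, judged by how far the bond changes have come, the transition state is early. The climb itself is a barrier in electronic energy above the complex of the two partners at B3LYP-D3(BJ)/def2-SVP in the gas phase that comes to 15.8 kcal/mol. A single-point check on the same geometry yields a barrier in electronic energy above the complex of the two partners at ωB97M-V/def2-TZVP//B3LYP-D3(BJ)/def2-SVP in the gas phase that comes to 18.6 kcal/mol.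

How far along the path does each new bond reach its midpoint? For the carbon-carbon bond, C9-C7 is half changed at 42% of the stretch of the path in which the bonds change. For the carbon-oxygen bond, O6-C5 is half changed at 56% of that stretch. On the question of a pause, along the path the bonds change in one stage.

What is left is the product end, where the ring is closed and the same two distances can be read again next to the energy. 100% into the stretch of the path in which the bonds change, the electronic energy at B3LYP-D3(BJ)/def2-SVP in the gas phase stands at 31.4 kcal/mol below the complex of the two partners; C9-C7 is 1.54 Å long (bond order 0.98), O6-C5 is 1.62 Å long (0.81).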